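`[NH:5]([c:4]1cc2OCCOc2c[cH:3]1)[C:2](/[C:1](=C/c1ccc(cc1)C(C)(C)C)C)=[O:7]`

The part that moves is the bond C2-N5, which joins the carbonyl carbon to the amide nitrogen, and your question about how it turns starts there: `[NH:5]([c:4]1cc2OCCOc2c[cH:3]1)[C:2](/[C:1](=C/c1ccc(cc1)C(C)(C)C)C)=[O:7]`. What happens here is a turn about the carbon-nitrogen bond in an N-aryl amide. C2 carries O7 and the alkene carbon C1, which bears a methyl group; N5 carries H5 and C4, a carbon of the benzene ring fused to the oxygen-bearing ring. A neural network potential named OrbMol v2 produced the energies and structures. Before that result, here is the forecast made from the drawing alone.

The forecaster read the start as the less favoured arrangement, with H5 on the side of O7 and the ring at C4 pressed against the methyl and alkene framework on C1. The ring could not lie flat there, the forecaster reasoned, and so it twisted out of the amide plane and lost its electronic link with the nitrogen. At the end the ring sat beside O7, where it could lie almost in the plane, regain that link and pick up a weak contact between an ortho hydrogen and O7, and the forecaster therefore judged the step downhill, by somewhat more than in a simple anilide. For the saddle point the thinking was that the nitrogen lone pair left the carbonyl and N5 pyramidalised, which cost the amide its usual electron sharing. Two things seemed to soften that loss: the lone pair could turn toward the electron-rich ring, and the carbonyl also remained conjugated with the alkene. The forecaster therefore placed the barrier below that of an alkyl amide, estimated it from the more stable form and subtracted the downhill step to reach the value from this higher start. The C2-N5 bond was taken to stretch toward a single bond to an amine-like nitrogen.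

The calculation then gave this picture. The side of O7 is held by H5 before the turn and by C4 after the turn. The dihedral angle O7-C2-N5-H5 runs from about 5° before the turn to 69° in the transition structure and to about 170° after the turn, and the torsion angle O7-C2-N5-C4 runs from about -160° through -59° in the transition state to about -5°. At the saddle point H5 and C4 straddle the carbonyl plane and lean toward O7. C2-N5 is 1.37 Å before the turn, 1.45 Å at the transition state and 1.37 Å after the turn. The forecast of 1.44 Å for the axis at the saddle point turned out 0.01 Å too short. Before the turn C2-O7 is 1.22 Å, at the transition state 1.21 Å, after the turn 1.22 Å. The total of the bond angles around N5 moves from 359° through about 340° in the transition structure to 360°. C1-C2 turns as well on the way, and the group joined through N5-C4 turns as well. Before the turn the tilt about N5-C4, counted from flat, is about 40°, at the saddle point about 40°, after the turn about 15°. The potential was trained to match ωB97M-V in def2-TZVPD. Now for the energy profile. Gas-phase electronic energy is meant, measured from the first minimum. The turn meets a barrier of 10.9 kcal/mol. The path was followed from a single starting conformer. On the barrier the forecaster said 13.5 kcal/mol, which is 2.6 kcal/mol too high. The end minimum faces a return barrier of 13.0 kcal/mol. The step ends 2.1 kcal/mol below its start. The guess for the end minus the start, -4.5 kcal/mol, was 2.4 kcal/mol too low. Only one of the two ways over the top was calculated.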